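Look at the ring with me, and start where the forecaster started. The forecaster thought first of a four-membered ring that should come apart into two pieces, each with a new double bond. You can read the frame off the drawing yourself: `C=[C:7]1[O:1][CH2:4][O:2]1` has four ring atoms, C7, O1, C4 and O2, and C7 carries a methylene group outside the ring. C4-O2 breaks and C7-O1 breaks. What remains is `C=O` on one side and `C=C=O` on the other.

How would the two breaking bonds share the work? The forecaster reasoned that an evenly shared splitting of such a ring should be electronically unfavourable, so that one bond would be stretched a long way while the other stayed close to its ring value. Which bond would that be? The forecaster argued that stretching C4-O2 would put positive charge on C4, where the lone pair of O1 next door could steady it. It reasoned that the negative charge on O2 could spread through C7 into the outer methylene group. The forecaster thought that the other choice would place the cationic end on a doubly bonded carbon, which it judged the less comfortable place. From this the forecaster expected a strongly stretched C4-O2 at the saddle point and a C7-O1 only slightly lengthened.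

And the height of the climb? The forecaster assumed that trading two ring single bonds for two carbon-oxygen double bonds should release energy. It reasoned that the charge stabilisation along the uneven path would keep the barrier moderate. Weighing that release against the stretching of one bond, one would expect a central transition state, and that was the call made.

Now to the calculation, and geometry comes before energy. The reacting atoms form a ring of four atoms at the saddle point, which carries a single imaginary frequency of 669i cm-1. Where does C4-O2 begin? The optimised ring has a C4-O2 distance of 1.43 Å at the reactant end of the path, and the saddle point has a C4-O2 distance of 2.04 Å at the transition state. On that length, the forecast of 2.10 Å for C4-O2 was 0.06 Å too long, which counts as a hit. The second bond has its own pair of values: the computed structures show a C7-O1 distance of 1.37 Å at the reactant end of the path and then a C7-O1 distance of 1.44 Å at the transition state. The forecast of 1.60 Å for C7-O1 was 0.16 Å too long.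

What moves in the imaginary mode? C4-O2 makes up 92% of the stretching of the two breaking bonds in the imaginary mode.

Lengths tell you where the atoms are; how much bonding is left is a separate question. A word on definitions: charges are IAO charges and bond orders are Wiberg bond orders in the IAO basis, at B3LYP-D3(BJ)/def2-SVP. With that settled, C4-O2 has made 56% of its change in bond order at the transition state, whereas C7-O1 has made 15% of its change in bond order. The two bonds that remain in the fragments can be read in the same currency: the saddle point has C4-O1 with a bond order of 1.27 and C7-O2 with a bond order of 1.33. You may also want the charges on the two atoms of the stretched bond. For the carbon the analysis assigns 0.18 e on C4 at the reactant end of the path and 0.12 e on C4 at the transition state. For the oxygen it assigns -0.37 e on O2 at the reactant end of the path and -0.48 e on O2 at the transition state. On these charges, the guess that C4 would gain positive charge does not hold: that carbon becomes less positive.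

How far along the path does the saddle point stand as a whole? On average the two breaking bonds stand at 36% of their change in bond order. As for its position, the blind forecast that the transition state would be central does not hold: the saddle point is early.

Energies come at the end, and they need a convention: what follows is electronic energy at M06-2X/def2-TZVP on geometries from B3LYP-D3(BJ)/def2-SVP in the gas phase wherever nothing else is named, with each barrier counted from the minimum at the reactant end of the path. What separates the two ends of the path? The two minima are connected by a 0.7 kcal/mol reaction energy in electronic energy between the minima at the two ends of the path at M06-2X/def2-TZVP//B3LYP-D3(BJ)/def2-SVP in the gas phase. How high is the saddle point? On the geometry level itself you find a 40.5 kcal/mol barrier in electronic energy above the minimum at the reactant end of the path at B3LYP-D3(BJ)/def2-SVP in the gas phase. A second functional yields a 46.2 kcal/mol barrier in electronic energy above the minimum at the reactant end of the path at ωB97M-V/def2-TZVP//B3LYP-D3(BJ)/def2-SVP in the gas phase. The value that the estimate has to face is a 48.8 kcal/mol barrier in electronic energy above the minimum at the reactant end of the path at M06-2X/def2-TZVP//B3LYP-D3(BJ)/def2-SVP in the gas phase. Set against it, the blind forecast of 28.0 kcal/mol for the barrier in electronic energy above the minimum at the reactant end of the path at M06-2X/def2-TZVP//B3LYP-D3(BJ)/def2-SVP in the gas phase was 20.8 kcal/mol too low.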